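In the reaction as drawn, `C[C:3]1(C)[S:8][CH:5]=[CH:1][CH:4]=[C:7]1c1ccoc1>>C[C:3](C)=[C:7](c1ccoc1)/[CH:4]=[CH:1]\[CH:5]=[S:8]`, two methyl groups sit on C3, and C7, its ring neighbour, bears a furan ring attached through a carbon that has no bond to the furan oxygen. As drawn, from left to right, this step is a six-electron ring opening of a 2H-thiopyran, in which the bond from sulfur to the saturated ring carbon breaks, to an open-chain thiocarbonyl compound with a cis middle double bond. The reactant, `C[C:3]1(C)[S:8][CH:5]=[CH:1][CH:4]=[C:7]1c1ccoc1`, is a six-membered ring of one sulfur atom and five carbon atoms. In that ring S8 is bonded to C3 and to C5, and double bonds join C5 to C1 and C4 to C7. C3 carries no hydrogen, and neither does C7, while C5, C1 and C4 carry one hydrogen each. The product, `C[C:3](C)=[C:7](/[CH:4]=[CH:1]\[CH:5]=[S:8])c1ccoc1`, has no sulfur ring: its chain has S8 at one end, doubly bonded to C5, and C3 with its two methyl groups at the other. S8-C3 breaks, and no new bond forms between atoms that were unbonded in the reactant. S8-C5 rises to a double bond, C3-C7 rises to a double bond, and C4-C1 rises to a double bond. C7-C4 drops to a single bond, and C1-C5 drops to a single bond. The energies are electronic, in the gas phase; by reaction energy is meant the difference between the reactant and the product, each at its lowest located minimum; one set of geometries, optimised at B3LYP-D3(BJ)/def2-SVP, serves both levels. For this step the calculation gives a reaction energy of 13.0 kcal/mol at B3LYP/def2-SVP and of 15.9 kcal/mol at B3LYP-D3(BJ)/def2-SVP: the reaction energy shifts by +2.9 kcal/mol. For this class (290 counted steps), the shift has its median at +2.7 kcal/mol; +1.4 kcal/mol to +4.0 kcal/mol holds eight of ten; among those counted, this step lies inside that span. On a further step of the class, its reaction energy at B3LYP/def2-SVP plus 2.7 kcal/mol stands for the one at B3LYP-D3(BJ)/def2-SVP, give or take 1.3 kcal/mol, that span's farthest reach from its median; the margin tells how well the one level can stand in for the other in this class, not how accurate either is. For this step the rule yields 13.0 kcal/mol plus 2.7 kcal/mol, that is 15.7 kcal/mol; the calculation at B3LYP-D3(BJ)/def2-SVP has 15.9 kcal/mol; the difference, 0.2 kcal/mol, is inside the margin.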